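I start from the drawing, `COC[N:4]=[N+:8]=[N-:7].FC(F)C[C:3]#[CH:2]>>COC[n:4]1[n:8][n:7][c:3](CC(F)F)[cH:2]1`. N4 carries a methoxymethyl group. N8 stands between N4 and N7, and N7 is the free end of the azide chain. C3 carries a difluoroethyl group, and C2 carries a hydrogen. Two bonds form: N4-C2 and N7-C3. The product `COCn1cc(CC(F)F)nn1` has a five-membered ring. As drawn, from left to right, this step is a 1,3-dipolar cycloaddition of an azide to an alkyne.

Now I take up what the forecaster reasoned from these structures. The forecaster reasoned that the methoxymethyl group would barely change the reactivity. It reasoned that the two fluorines would lower the alkyne orbitals slightly. The forecaster thought that neither group would conjugate with the reacting pi systems. The saddle point should then look like that of an unactivated alkyl azide meeting an unactivated terminal alkyne. The forecaster expected bending of the azide to be the main cost of the climb. It also expected a strongly exothermic step, because pi bonds would be traded for a ring with two new sigma bonds.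

I need energies now. The level is ωB97M-V/def2-TZVP//B3LYP-D3(BJ)/def2-SVP in the gas phase, the energies are given in electronic energy and a barrier is counted from the separated molecules, unless something else is named.

I go to the saddle point first. The calculation puts the climb at a 19.0 kcal/mol barrier above the separated molecules, in electronic energy at ωB97M-V/def2-TZVP//B3LYP-D3(BJ)/def2-SVP in the gas phase. The blind forecast of 24.0 kcal/mol for the barrier in electronic energy above the separated molecules at ωB97M-V/def2-TZVP//B3LYP-D3(BJ)/def2-SVP in the gas phase came out 5.0 kcal/mol too high.

I keep the same saddle point and change the kind of energy, one term at a time. Zero-point energy comes first, and I write down a 19.8 kcal/mol barrier above the separated molecules, in electronic energy with zero-point energy at ωB97M-V/def2-TZVP//B3LYP-D3(BJ)/def2-SVP in the gas phase. Enthalpy is next, with a 19.4 kcal/mol barrier above the separated molecules, in enthalpy at ωB97M-V/def2-TZVP//B3LYP-D3(BJ)/def2-SVP in the gas phase. Then I arrive at a 32.0 kcal/mol barrier above the separated molecules, in free energy (harmonic, 1 atm) at ωB97M-V/def2-TZVP//B3LYP-D3(BJ)/def2-SVP in the gas phase. I treat the low modes next and reach a 33.1 kcal/mol barrier above the separated molecules, in free energy (low modes after Grimme, 1 atm) at ωB97M-V/def2-TZVP//B3LYP-D3(BJ)/def2-SVP in the gas phase.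

One item remains, the standard state. For dissolved molecules, the standard state of a free energy places each species at unit molarity. I apply it to the harmonic value and note a 30.1 kcal/mol barrier above the separated molecules, in free energy (harmonic, 1 M) at ωB97M-V/def2-TZVP//B3LYP-D3(BJ)/def2-SVP in the gas phase. I apply it to the low-mode value and note a 31.2 kcal/mol barrier above the separated molecules, in free energy (low modes after Grimme, 1 M) at ωB97M-V/def2-TZVP//B3LYP-D3(BJ)/def2-SVP in the gas phase.

I follow the step to its end. The path closes with a -70.4 kcal/mol reaction energy between the minima at the two ends of the path, in electronic energy at ωB97M-V/def2-TZVP//B3LYP-D3(BJ)/def2-SVP in the gas phase. The same two minima also show a -69.2 kcal/mol reaction energy between the minima at the two ends of the path, in electronic energy at B3LYP-D3(BJ)/def2-SVP in the gas phase. The separate molecules give a -76.1 kcal/mol reaction energy between the separate, relaxed molecules of the two sides, in electronic energy at ωB97M-V/def2-TZVP//B3LYP-D3(BJ)/def2-SVP in the gas phase. The blind forecast of -62.0 kcal/mol for the reaction energy in electronic energy between the separate, relaxed molecules of the two sides at ωB97M-V/def2-TZVP//B3LYP-D3(BJ)/def2-SVP in the gas phase came out 14.1 kcal/mol too high.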